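Which bonds have to be made and broken in `O=[C:7]1[CH:5]=[C:9](C(F)(F)F)[C@H:4]1Br>>O=[C:7]=[CH:5]/[C:9](C(F)(F)F)=[CH:4]\Br`, and how high is the barrier of this step?

The step drawn here, read from left to right, is an electrocyclic ring opening of a cyclobutenone to a vinylketene.

C7-C4 is the one bond that breaks, and no bond forms between two atoms that were unbonded. Three further bonds change in the same step. C7-C5 rises to a double bond, C9-C4 rises to a double bond, and C5-C9 drops to a single bond.

The reactant is a ring of four carbon atoms, which run C7, C5, C9 and C4 around the ring, with C7-C4 closing it. C7 is the carbonyl carbon: it carries a doubly bonded oxygen outside the ring and is singly bonded to C5 and to C4. C5 carries one hydrogen and is doubly bonded to C9. C9 carries the trifluoromethyl group and is singly bonded to C4. C4 is the one tetrahedral carbon of the ring. It carries one hydrogen and one bromine atom, and it is the stereocentre of the molecule as drawn. The trifluoromethyl group and the bromine atom thus stand on neighbouring ring atoms, and C7 lies next to the bromine-bearing carbon. All four ring carbons take part in the bond changes. The carbon-bromine bond, the three carbon-fluorine bonds and the carbon-oxygen bond stay as drawn.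

The product is an open chain, and the ring is gone. New in it is the ketene unit, in which C7 bears two double bonds, one to the oxygen and one to C5. New as well is the double bond C9-C4, which joins the carbon with the trifluoromethyl group to the carbon with the bromine atom. C4 is now a doubly bonded carbon, and the stereocentre of the reactant is gone.

Both barriers count from the reactant at its lowest located minimum, at B3LYP-D3(BJ)/def2-SVP, with geometries and harmonic frequencies of that level, as an ideal gas at 298.15 K and 1 atm; in this class one molecule passes through the saddle point. From electronic to Gibbs free energy a barrier adds three changes: zero-point energy, thermal enthalpy, and entropy times minus the temperature. This reaction's barrier: 30.9 kcal/mol in electronic energy, 29.0 kcal/mol in free energy; the correction is -1.9 kcal/mol. By itself the entropy term is -0.3 kcal/mol: on one molecule's way to the saddle point, translation and nearly all rotation stay as they were. In the 606 reactions counted for this class the median correction is -1.8 kcal/mol, four in five from -2.4 kcal/mol to -1.3 kcal/mol; here it lies inside that range. Among these reactions a correction of -1.8 kcal/mol brought the electronic barrier to the one in free energy, within a margin of 0.6 kcal/mol, in at least four cases in five. Here: 29.1 kcal/mol with the median correction, 29.0 kcal/mol by the calculation: 0.1 kcal/mol apart, inside the margin.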